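Start with what sits on and next to the reacting atoms in this step: `N/N=[N:7]\[C-:4]=[NH2+:6].[CH4:8]>>N/N=[N:7]\[CH:4]([NH2:6])[CH3:8]`. By its class are meant the steps of two public data sets, computed anew, that share its pattern of bonds formed, broken and changed in order between the same elements. What do you see to the left of the arrow? The larger molecule is an open chain of five heavy atoms, four nitrogens and one carbon. At one end stands an amino group on an unlabelled nitrogen, and that nitrogen is doubly bonded to N7. N7 is singly bonded to C4. C4 is the one carbon of the chain, carries no hydrogen and bears the formal negative charge. Beyond it stands N6, doubly bonded to C4, with two hydrogens and the formal positive charge. The two charges cancel, and the molecule as drawn is neutral overall. And the partner? It is methane: C8 with four hydrogens, one of them named H8.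

How many bonds are made and broken as drawn? Two form and one breaks. C4 takes up both new bonds: C4-H8 forms and C4-C8 forms. The bond that breaks is C8-H8, so H8 passes from C8 to C4. C4-N6 drops to a single bond. Is there a ring anywhere? At the saddle point, yes: C4, H8 and C8 make a ring of three atoms, and C4-N6 lies outside it.

What is new in the product? C4 now holds four single bonds, to the former H8, to the methyl group of C8, to the neutral amino group of N6 and to N7, and the formal charges are gone. Geometries from B3LYP-D3(BJ)/def2-SVP; on them electronic energies in the gas phase, barriers from the separated molecules. 43.1 kcal/mol at M06-2X/def2-TZVP, 44.9 kcal/mol at ωB97M-V/def2-TZVP: this step's barrier moves by +1.8 kcal/mol between the two. Its class, 48 steps computed alike, has a median of +1.0 kcal/mol for that change, with eight of ten from +0.1 kcal/mol to +1.9 kcal/mol: this step lies inside that span. What to allow for on a next step of this class computed alike: 0.9 kcal/mol around the barrier at M06-2X/def2-TZVP with the class's median added, as in eight of ten or more of these steps. This step's own sum, 44.1 kcal/mol, misses its barrier at ωB97M-V/def2-TZVP by 0.8 kcal/mol: within the allowance; taken as it is, the barrier at M06-2X/def2-TZVP misses that at ωB97M-V/def2-TZVP by 1.8 kcal/mol; this step is itself among the 48 steps counted.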